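What do people mean by "the barrier" of this step, when one saddle point can carry several different numbers?

Start with the bonds that have to be made and broken in `FC(F)(F)[C:7](/[CH:3]=[CH:4]\[CH:10]=[CH2:8])=[C:5]=[O:2]>>FC(F)(F)[C:7]1=[CH:3][CH:4]=[CH:10][CH2:8][C:5]1=[O:2]`. C5-C8 is the one new bond, and it joins the two ends of the open chain. No bond breaks outright. The rest is a shift of double bonds along the chain. C7-C3 and C4-C10 each rise to a double bond, while C5-C7, C3-C4 and C10-C8 each drop to a single bond. C5-O2 is drawn double on both sides. The trifluoromethyl group stays on C7, and the product carries a six-membered ring.

As drawn, from left to right, this step is a six-electron ring closure of a dienylketene to a cyclohexa-2,4-dienone.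

A barrier is a difference between two energies, so it needs a top and a zero. Here the top is the same saddle point throughout this answer. That leaves three questions. How high does the saddle point stand? From which minimum is that height counted? And how far does the figure move when the same geometries go to other levels?

Barriers are counted from the reactant at its lowest located minimum; unless something else is named they are given in electronic energy, in the gas phase, at ωB97M-V/def2-TZVP//B3LYP-D3(BJ)/def2-SVP. Counted that way, the step has a barrier in electronic energy above the reactant at its lowest located minimum at ωB97M-V/def2-TZVP//B3LYP-D3(BJ)/def2-SVP in the gas phase that comes to 12.6 kcal/mol.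

Now look at the zero. The reactant at its lowest located minimum is one starting point. The minimum at the reactant end of the path is a starting point of its own, and from there the calculation has a barrier in electronic energy above the minimum at the reactant end of the path at ωB97M-V/def2-TZVP//B3LYP-D3(BJ)/def2-SVP in the gas phase that comes to 10.2 kcal/mol.

Next, keep the structures and change only the method applied to them. With the saddle point and the minima on both sides kept as optimised at B3LYP-D3(BJ)/def2-SVP, the barrier in electronic energy above the reactant at its lowest located minimum in the gas phase comes to 9.9 kcal/mol at B3LYP-D3(BJ)/def2-SVP, 11.0 kcal/mol at B3LYP-D3(BJ)/def2-TZVP, 9.7 kcal/mol at PBE0-D3(BJ)/def2-TZVP, 12.8 kcal/mol at ωB97X-D/6-311+G(d,p) and 12.6 kcal/mol at ωB97M-V/def2-TZVP.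

How far does each of these stand from the level that made the geometries? Take the comparisons one at a time, beginning with the one that keeps the same functional. Set against B3LYP-D3(BJ)/def2-SVP, B3LYP-D3(BJ)/def2-TZVP//B3LYP-D3(BJ)/def2-SVP raises the barrier, counted from the reactant at its lowest located minimum, by 1.1 kcal/mol, both in electronic energy in the gas phase. A different functional comes next. Set against B3LYP-D3(BJ)/def2-SVP, PBE0-D3(BJ)/def2-TZVP//B3LYP-D3(BJ)/def2-SVP moves the barrier, counted from the reactant at its lowest located minimum, by 0.2 kcal/mol, which counts as about the same, both in electronic energy in the gas phase. The third comparison changes both functional and basis set. Set against B3LYP-D3(BJ)/def2-SVP, ωB97X-D/6-311+G(d,p)//B3LYP-D3(BJ)/def2-SVP raises the barrier, counted from the reactant at its lowest located minimum, by 2.9 kcal/mol, both in electronic energy in the gas phase.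

Where does the step lead? The ring closes with a -30.5 kcal/mol reaction energy in electronic energy between the minima at the two ends of the path at B3LYP-D3(BJ)/def2-SVP in the gas phase. The step ends with a -30.1 kcal/mol reaction energy in electronic energy between the minima at the two ends of the path at ωB97M-V/def2-TZVP//B3LYP-D3(BJ)/def2-SVP in the gas phase.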